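Bonds in `CCC[CH2:6][OH:8].CCC[N:4]=[CH2:9]>>CCC[CH:6]=[O:8].CCC[NH:4][CH3:9]`, for my own reference: H6-C6 breaks and H6-C9 forms, carrying H6 from carbon C6 over to carbon C9; O8-H8 breaks and H8-N4 forms, carrying H8 from oxygen O8 over to nitrogen N4. C6-O8 rises to a double bond and C9-N4 drops to a single bond. Now the two molecules. The alcohol is butanol, a straight chain of four carbons with the hydroxyl group at its end. C6 is the carbinol carbon: it bears O8, a propyl group, H6 and one further hydrogen. O8 bears H8. The partner is the imine of formaldehyde with a propyl group on nitrogen. N4 carries that propyl group and is double-bonded to C9. C9 is a methylene end: two hydrogens and N4, with no carbon group on it. Worth noting for later: the reacting carbon of the alcohol has one alkyl group, and the reacting carbon of the imine has none. New at the end are butanal, where C6 carries one hydrogen beside the double-bonded O8, and a secondary amine, where N4 bears the former H8 and C9 has become a methyl group holding the former H6.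

A card (the numbers of one class's reactions, counted together) of this reaction's class rests on 54 reactions that we have computed ourselves; each is, as drawn, an uncatalysed transfer of two hydrogens from an alcohol to an imine; without exception they pair an alkanol, a primary alcohol, or a secondary alcohol with a methyl group on the carbinol carbon, with an imine of formaldehyde, an N-methyl aldimine of another aldehyde or an imine of acetone; each holds 7 to 11 non-hydrogen atoms in all. A barrier counts from the separated molecules; all energies are electronic, at ωB97M-V/def2-TZVP//B3LYP-D3(BJ)/def2-SVP in the gas phase. On the card the middle eight tenths of the barriers run from 28.1 kcal/mol to 31.3 kcal/mol, around a median of 29.4 kcal/mol. With each member left out in turn, the median of the others misses its barrier by 1.0 kcal/mol on the mean and comes within two kcal/mol for 85% of them. The estimate for this reaction is 29.5 kcal/mol: the median of the members beside it. Computed, this reaction's barrier comes to 29.3 kcal/mol. The range of eight in ten of the card's barriers has this one inside it. The estimate stands 0.2 kcal/mol too high, which is smaller than the 1.0 kcal/mol that the card errs by on the mean. At the saddle point, H6-C9 measures 1.51 Å to 1.54 Å in eight of ten of the card's reactions, 1.53 Å by the card's estimate and 1.54 Å in the calculation; H8-N4 measures 1.10 Å to 1.16 Å in eight of ten of the card's reactions, 1.14 Å by the card's estimate and 1.15 Å in the calculation; H6-C6 measures 1.26 Å to 1.29 Å in eight of ten of the card's reactions, 1.28 Å by the card's estimate and 1.27 Å in the calculation; O8-H8 measures 1.32 Å to 1.47 Å in eight of ten of the card's reactions, 1.38 Å by the card's estimate and 1.36 Å in the calculation.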